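`[CH3:9][CH3:1].C=N[N:6]=[CH2:8]`

We have four bonds to deal with on this board: C9-H9 and C1-H1 break, while H9-C8 and H1-N6 form. Let us draw the partners side by side, `[CH3:9][CH3:1]` on the left and `C=N[N:6]=[CH2:8]` on the right. H9 leaves C9 for C8, and H1 leaves C1 for N6. C1-C9 rises to a double bond. C8-N6 drops to a single bond. The products we write down are `[CH2:9]=[CH2:1]` and `C=N[NH:6][CH3:8]`. At the saddle point the reacting atoms form a ring of six atoms, and we can walk round it: C1, C9, H9, C8, N6, H1.

We optimise the saddle point and the minima on both sides at B3LYP-D3(BJ)/def2-SVP, and every other level here is a single point on those geometries. Two questions go on the board. How high is the barrier at each level? And how far does each single point lie from the level of the geometry?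

What follows is electronic energy at B3LYP-D3(BJ)/def2-SVP in the gas phase wherever nothing else is named, with each barrier counted from the separated molecules. For the level of the geometry, the calculation gives a 44.5 kcal/mol barrier in electronic energy above the separated molecules at B3LYP-D3(BJ)/def2-SVP in the gas phase. Now the single points. We write down a 51.9 kcal/mol barrier in electronic energy above the separated molecules at M06-2X/def2-TZVP//B3LYP-D3(BJ)/def2-SVP in the gas phase. Beneath it goes a 53.5 kcal/mol barrier in electronic energy above the separated molecules at ωB97M-V/def2-TZVP//B3LYP-D3(BJ)/def2-SVP in the gas phase.

What about the two sides of the equation, leaving the saddle point aside for a moment? Starting again from the level of the geometry, we find an 8.4 kcal/mol reaction energy in electronic energy between the separate, relaxed molecules of the two sides at B3LYP-D3(BJ)/def2-SVP in the gas phase. Taking the single points in the order we used for the barriers, we add an 8.3 kcal/mol reaction energy in electronic energy between the separate, relaxed molecules of the two sides at M06-2X/def2-TZVP//B3LYP-D3(BJ)/def2-SVP in the gas phase, and next to it a 9.2 kcal/mol reaction energy in electronic energy between the separate, relaxed molecules of the two sides at ωB97M-V/def2-TZVP//B3LYP-D3(BJ)/def2-SVP in the gas phase.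

Back to the barriers, then, and to our second question, with the levels in that same order. Set against B3LYP-D3(BJ)/def2-SVP, M06-2X/def2-TZVP//B3LYP-D3(BJ)/def2-SVP raises the barrier, counted from the separated molecules, by 7.4 kcal/mol, both in electronic energy in the gas phase. For the remaining level, set against B3LYP-D3(BJ)/def2-SVP, ωB97M-V/def2-TZVP//B3LYP-D3(BJ)/def2-SVP raises the barrier, counted from the separated molecules, by 9.0 kcal/mol, both in electronic energy in the gas phase.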